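Start with what the forecaster could see, and what stayed hidden. You have the same view: the drawn reactant `N[C:9]1=[C:2](N)[C:4](=[O:5])[O:6]C1`, the drawn product `NC(=C=O)C1(N)CO1`, and the list of bonds that change. Any energy, any distance and any bond order from the calculation stayed out of sight.

What do the drawings tell you? The reactant is a five-membered ring that holds an ester group. O6 is the ring oxygen. It is bonded to the carbonyl carbon C4 and to a methylene carbon. C2 and C9 share a double bond, and each of them carries an amino group. In the product, C4-O6 breaks and C9-O6 forms. O6, C9 and the methylene carbon then make a three-membered ring. C4 remains attached only to C2 and O5, as the middle atom of a ketene. The four atoms C2, C4, O6 and C9 form the ring of reacting atoms at the transition state.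

How did the forecaster reason from there? The forecaster reasoned that the two amino groups would push electron density toward C4 and O5 (a mistake, since only the one on C9 is conjugated with the carbonyl group), and that this would help C4 to release O6. It reasoned that the amino group on C9 would support positive charge building there as O6 approaches. The forecaster judged that a small cyclic ether with a ketene would be much less stable than the conjugated ring ester. The reaction was therefore expected to cost a great deal of energy, and the transition state was expected to look like the product. The forecaster pictured C4-O6 as stretched beyond an ordinary single bond at that point, and it expected C9-O6 to stand close to its final length. For the barrier, the forecaster thought of a thermal cleavage of the ester carbon-oxygen bond, with compensation from the new bond expected to arrive only toward the end.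

Now turn to the geometry. At the saddle point the calculation gives lengths of 1.79 Å for C9-O6 and 2.26 Å for C4-O6 at the transition state. For reference, it gives a C4-O6 distance of 1.38 Å at the reactant end of the path, and for the new bond it gives a C9-O6 distance of 1.46 Å at the product end of the path. At the transition state, C9-O6 is thus longer than the forecaster's description of a bond close to its final length would suggest.

How far has each bond changed? One convention is needed here: bond orders are Wiberg bond orders in the IAO basis and charges are IAO charges, at B3LYP-D3(BJ)/def2-SVP. By that count, C4-O6 has covered 84% of the way to its product bond order at the transition state, while C9-O6 has covered 56% of the way to its product bond order. The calculation also finds that along the path C4-O6 changes before C9-O6, and that the path has a single stage. Where does the charge go? For the migrating oxygen the calculation gives O6 with a charge of -0.35 e at the reactant end of the path and O6 with a charge of -0.54 e at the transition state. For the carbon that receives it, the calculation gives C9 with a charge of 0.10 e at the reactant end of the path and C9 with a charge of 0.27 e at the transition state.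

How high is the climb? A word on bookkeeping comes with it: barriers are counted from the minimum at the reactant end of the path; unless something else is named they are given in electronic energy, in the gas phase, at ωB97M-V/def2-TZVP//B3LYP-D3(BJ)/def2-SVP. The calculation gives a 67.5 kcal/mol barrier in electronic energy above the minimum at the reactant end of the path at ωB97M-V/def2-TZVP//B3LYP-D3(BJ)/def2-SVP in the gas phase. For the whole step it gives a reaction energy of 58.0 kcal/mol in electronic energy between the minima at the two ends of the path at ωB97M-V/def2-TZVP//B3LYP-D3(BJ)/def2-SVP in the gas phase.

You can now go through the guesses one at a time. On the position of the saddle point along the path, the blind forecast that the transition state would be late holds: this is a late transition state. On the new bond to oxygen, the blind forecast of 1.75 Å for C9-O6 at the transition state came out 0.04 Å too short, which counts as a hit. On the ester bond that opens, the forecast of 2.15 Å for C4-O6 came out 0.11 Å too short, which counts as a hit. On the energy, the blind forecast of 48.0 kcal/mol for the barrier in electronic energy above the minimum at the reactant end of the path at ωB97M-V/def2-TZVP//B3LYP-D3(BJ)/def2-SVP in the gas phase came out 19.5 kcal/mol too low.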